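In the reaction `C[C:2](=[O:3])[N:5](c1ccco1)[Si:7](C)(C)C>>C/[C:2]([O:3][Si:7](C)(C)C)=[N:5]\c1ccco1`, which bonds are made and broken, what sits at the reacting atoms, and what barrier does the step have? The bond to be made is Si7-O3, and the bond to be broken is Si7-N5. The step drawn here, read from left to right, is a 1,3-shift of a silyl group from nitrogen to oxygen.

The reactant is an amide whose nitrogen carries no hydrogen. C2 is the carbonyl carbon: it bears a methyl group, a double bond to O3 and a single bond to N5. O3 is bonded to C2 alone. N5 has three substituents: C2, Si7 and the furan ring, which it holds through the ring carbon next to the ring oxygen. Si7 bears three methyl groups, and N5 is its fourth neighbour. The furan ring is a five-membered ring of four carbons and one oxygen, and N5 is its single substituent. The atoms N5, C2 and O3 form a chain of three, with Si7 at the nitrogen end of that chain in the reactant. Besides the two bonds to silicon, two bonds of the chain change their order in the same step: N5-C2 rises to a double bond, and C2-O3 drops to a single bond. The furan ring, the methyl group on C2 and the three methyl groups on Si7 are drawn unchanged on both sides. New in the product are the Si7-O3 bond and the double bond N5-C2. O3 now bears C2 and Si7, N5 bears C2 and the furan ring, and C2 bears the methyl group, O3 and N5.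

The geometries come from B3LYP-D3(BJ)/def2-SVP; the barriers, electronic energies in the gas phase, count from the reactant at its lowest located minimum. The barrier of this step: 18.6 kcal/mol at B3LYP-D3(BJ)/def2-SVP; 17.7 kcal/mol at ωB97M-V/def2-TZVP; the move, -0.9 kcal/mol. Eight of ten of the 92 steps of its class computed alike show a move between -3.6 kcal/mol and -1.5 kcal/mol, with a median of -2.1 kcal/mol: this step lies over the upper end of that span. The barrier at B3LYP-D3(BJ)/def2-SVP with the class's median added came within 1.5 kcal/mol of the barrier at ωB97M-V/def2-TZVP in eight of ten or more of these steps: allow for as much on a next step of the class. For this step the sum is 16.5 kcal/mol and the barrier at ωB97M-V/def2-TZVP 17.7 kcal/mol: 1.2 kcal/mol apart, within the allowance; the allowance is the longer of the span's two sides, so a step beyond the span's nearer end can still lie within the allowance; with nothing added the two barriers lie 0.9 kcal/mol apart; this step is itself among the 92 steps counted.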